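`CC(C)(C)/[CH:1]=[CH:4]\[CH2:8][N:5]=[N+:2]=[N-:6]>>CC(C)(C)[C@H:1]([CH:4]=[CH2:8])[N:6]=[N+:2]=[N-:5]`

`c1ccc(/[CH:1]=[CH:4]\[CH2:8][N:5]=[N+:2]=[N-:6])cc1>>c1ccc([C@H:1]([N:6]=[N+:2]=[N-:5])[CH:4]=[CH2:8])cc1`

Read from left to right, both reactions drawn here are of one class: each is a [3,3]-sigmatropic shift of an allylic azide (Winstein rearrangement).

Both molecules carry the same chain: a carbon-carbon double bond between C1 and C4, a methylene carbon C8 attached to C4, and on C8 an azide group of three nitrogen atoms, bound through N5, with N2 at its centre and N6 at its free end. The same bonds change in both reactions: N6-C1 forms and N5-C8 breaks. C8-C4 rises to a double bond, and C4-C1 drops to a single bond. The three nitrogen atoms stay linked in the same sequence: N6 now carries the carbon, and N5 is the free end. The one group that is changed stands directly on C1, an atom that gains a bond. In the tert-butyl member it is a tert-butyl group, a quaternary carbon bearing three methyl groups; in the phenyl member it is a phenyl group, a ring of six carbon atoms joined to C1 through one of them. Each product is an isomer of its reactant, with C1 bearing a hydrogen, the changed group, the azide group and a vinyl group made up of C4 and C8.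

All barriers here are electronic energies from one level, B3LYP-D3(BJ)/def2-SVP; each structure is the one optimised in the gas phase, and the solvent model is laid on it by a single point; either member's barrier starts from the reactant at its lowest located minimum; no lower barrier is named where the two lie within 1.0 kcal/mol. In the gas phase one finds a barrier of 24.3 kcal/mol for the tert-butyl member and of 25.7 kcal/mol for the phenyl member; the gap is 1.4 kcal/mol, and the lower barrier is the tert-butyl member's. The tert-butyl member's barrier stands at 22.8 kcal/mol and the phenyl member's at 24.2 kcal/mol in a conductor-like polarizable continuum model of acetonitrile, a gap of 1.4 kcal/mol with the tert-butyl member as the lower. Set against the gas phase, the conductor-like model of acetonitrile moves the tert-butyl member's barrier by -1.5 kcal/mol and the phenyl member's by -1.5 kcal/mol; the gap, the phenyl member's barrier less the tert-butyl member's, stays at +1.4 kcal/mol: no move, to the tenth. Across 106 counted pairs of 82 reactions in this class, 1.6 kcal/mol is the median size of a barrier's move and 1.3 kcal/mol that of a gap's; eight of ten gaps move by 1.9 kcal/mol or less; 92 of the pairs have a gap that is called in the gas phase: in the conductor-like model of acetonitrile the order is kept in 88 of these, turned round in none and too close to call in 4; the count holds this pair too. As for a further pair of this class, the gap in the gas phase carries over to the conductor-like model of acetonitrile as it is, within 1.9 kcal/mol in eight cases of ten; a barrier by itself moves by 1.6 kcal/mol in the median, more than a gap (1.3 kcal/mol) but less than twice as far; the 1.9 kcal/mol comes from the spread of the gaps' moves and holds nothing of the error of the continuum model. For this pair the gap's move is 0.0 kcal/mol: within the 1.9 kcal/mol of eight in ten; the order of the two holds, with the tert-butyl member the lower in the gas phase as in the conductor-like model of acetonitrile.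

How often such an estimate holds was counted on some computed cases of the class; for further cases it may hold less often.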